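At the reactant end of the path stands a closed five-membered ring, `O=c1oc(-c2ccccc2)nn1-c1ccncc1`, with every ring bond in place. The whole step is drawn as `O=[c:6]1[o:5][c:4](-c2ccccc2)[n:8][n:2]1-c1ccncc1>>O=[C:6]=[O:5].c1ccc([C:4]#[N+:8][N-:2]c2ccncc2)cc1`. As drawn, from left to right, this step is a loss of carbon dioxide from a 1,3,4-oxadiazol-2(3H)-one to a nitrile imine.

The ring consists of C4, O5, C6, N2 and N8. C4 carries the phenyl group, N2 carries the pyridyl ring, and C6 carries the carbonyl oxygen outside the ring. O5 links C4 to C6, and N8 links C4 to N2. Two ring bonds must break in this step: C4-O5 and N2-C6. C6 then leaves with O5 and the carbonyl oxygen as `O=[C:6]=[O:5]`, and C6-O5 rises to a double bond. The atoms C4, N8 and N2 remain as an open chain, `[C:4](#[N+:8][N-:2]c1ccncc1)c1ccccc1`, with the phenyl group on C4 and the pyridyl ring on N2. In that structure C4 and N8 are joined by a triple bond, N8 has a formal positive charge and N2 a formal negative charge.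

The drawing leaves open the course between these two ends: the height of the path, the place of its transition state, and the sequence of the two breaks. In what follows, energies are given in electronic energy at B3LYP-D3(BJ)/def2-SVP in the gas phase, unless something else is named, and a barrier is counted from the minimum at the reactant end of the path. Likewise, the charges are IAO charges and the bond orders are of Wiberg's kind, in the IAO basis.

Attention goes to the atom pairs C4, O5 and N2, C6: 3% into the stretch of the path in which the bonds change, the electronic energy at B3LYP-D3(BJ)/def2-SVP in the gas phase stands at 13.0 kcal/mol above the minimum at the reactant end of the path; C4-O5 is 1.50 Å long (bond order 0.95), N2-C6 is 1.41 Å long (1.06). Where does the transition state lie? The transition state lies at 56% of the stretch of the path in which the bonds change. How far have the bond changes come there? Judged by how far the bond changes have come, the transition state is late. How high is that point? The computed profile has a barrier of 52.8 kcal/mol in electronic energy above the minimum at the reactant end of the path at B3LYP-D3(BJ)/def2-SVP in the gas phase. Beside it stands a barrier of 59.2 kcal/mol in electronic energy above the minimum at the reactant end of the path at ωB97M-V/def2-TZVP//B3LYP-D3(BJ)/def2-SVP in the gas phase.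

Do the two ring bonds break together or one after the other? Along the path C4-O5 changes before N2-C6. Which of the two has come further at the transition state? C4-O5 is further along than N2-C6 at the transition state. And where along the stretch is each bond half changed? C4-O5 is half changed at 30% of the stretch of the path in which the bonds change, and N2-C6 is half changed at 52% of that stretch. The path runs in one stage.

Beyond the saddle point, the atoms to look at are again C4, O5, N2 and C6: 75% into the stretch of the path in which the bonds change, the electronic energy at B3LYP-D3(BJ)/def2-SVP in the gas phase stands at 49.6 kcal/mol above the minimum at the reactant end of the path; C4-O5 is 2.49 Å long (bond order 0.05), N2-C6 is 2.01 Å long (0.28). At 75% of that stretch the path is not yet at its end: the energy there lies 14.0 kcal/mol above the minimum at the product end of the path. The computed step carries a 35.6 kcal/mol reaction energy in electronic energy between the minima at the two ends of the path at B3LYP-D3(BJ)/def2-SVP in the gas phase.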